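`C1CC1[N+:5](=[CH2:1])[O-:3].Fc1cccc([C:7]#[CH:4])c1`

The ring in which the bonds change has five atoms, C1, N5, O3, C7 and C4, and it belongs to this reaction: `C1CC1[N+:5](=[CH2:1])[O-:3].Fc1cccc([C:7]#[CH:4])c1>>Fc1cccc([C:7]2=[CH:4][CH2:1][N:5](C3CC3)[O:3]2)c1`. C1 is the methylene end of the nitrone `[CH2:1]=[N+:5]([O-:3])C1CC1`, joined by a double bond to N5, which also carries O3 and a cyclopropyl group. N5 bears a formal positive charge and O3 a formal negative one. C4 and C7 are the carbons of the triple bond in the alkyne `[CH:4]#[C:7]c1cccc(F)c1`, and C7 carries the fluorinated benzene ring.

Two bonds form, C1-C4 and O3-C7, and the ring closes. C1-N5 drops to a single bond, and C4-C7 is a double bond in the product `Fc1cccc(C2=CCN(C3CC3)O2)c1`.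

As drawn, from left to right, this step is a 1,3-dipolar cycloaddition of a nitrone to an alkyne.

How high is the barrier of this step? Is that height one number, or several? Which kind of energy is quoted, and from which point is it counted?

Unless something else is named, barriers are counted from the separated molecules and given in electronic energy, in the gas phase, at ωB97M-V/def2-TZVP//B3LYP-D3(BJ)/def2-SVP. For this step the calculation finds a barrier that comes to 12.7 kcal/mol in electronic energy above the separated molecules at ωB97M-V/def2-TZVP//B3LYP-D3(BJ)/def2-SVP in the gas phase.

What becomes of that height as the bare electronic energy gives way to the next kind? The next kind brings a barrier that comes to 13.5 kcal/mol in electronic energy with zero-point energy above the separated molecules at ωB97M-V/def2-TZVP//B3LYP-D3(BJ)/def2-SVP in the gas phase. The enthalpy of activation is the difference in enthalpy between the transition state and the reactants. The step then has a barrier that comes to 13.3 kcal/mol in enthalpy above the separated molecules at ωB97M-V/def2-TZVP//B3LYP-D3(BJ)/def2-SVP in the gas phase.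

What does free energy make of the same saddle point? The harmonic treatment brings a barrier that comes to 25.6 kcal/mol in free energy (harmonic, 1 atm) above the separated molecules at ωB97M-V/def2-TZVP//B3LYP-D3(BJ)/def2-SVP in the gas phase. A different handling of the low modes brings a barrier that comes to 26.9 kcal/mol in free energy (low modes after Grimme, 1 atm) above the separated molecules at ωB97M-V/def2-TZVP//B3LYP-D3(BJ)/def2-SVP in the gas phase. The standard state is the last choice on this ladder. With the harmonic modes it gives a barrier that comes to 23.7 kcal/mol in free energy (harmonic, 1 M) above the separated molecules at ωB97M-V/def2-TZVP//B3LYP-D3(BJ)/def2-SVP in the gas phase. With the low modes handled as before it gives a barrier that comes to 25.0 kcal/mol in free energy (low modes after Grimme, 1 M) above the separated molecules at ωB97M-V/def2-TZVP//B3LYP-D3(BJ)/def2-SVP in the gas phase.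

From where is all of this counted? So far the zero has been the separated molecules. The two partners also form a complex, and that minimum at the reactant end of the path is a zero of its own. Taken from there, the step has a barrier that comes to 17.6 kcal/mol in electronic energy above the complex of the two partners at ωB97M-V/def2-TZVP//B3LYP-D3(BJ)/def2-SVP in the gas phase. The last free energy named gives a barrier that comes to 19.3 kcal/mol in free energy (low modes after Grimme, 1 M) above the complex of the two partners at ωB97M-V/def2-TZVP//B3LYP-D3(BJ)/def2-SVP in the gas phase. Counted from the complex of the two partners the barrier in electronic energy at B3LYP-D3(BJ)/def2-SVP in the gas phase is 7.0 kcal/mol higher than counted from the separated molecules. One caution: in a basis of this size each partner borrows the other's basis functions once the two are close, which lowers the complex and the transition state by a few kcal/mol against the separated molecules (basis-set superposition).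

Where does the step lead? The step has a -41.5 kcal/mol reaction energy in electronic energy between the minima at the two ends of the path at B3LYP-D3(BJ)/def2-SVP in the gas phase. The path ends with a -44.5 kcal/mol reaction energy in electronic energy between the minima at the two ends of the path at ωB97M-V/def2-TZVP//B3LYP-D3(BJ)/def2-SVP in the gas phase.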